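Six atoms make up the ring in which the bonds change, and a careful reader starts by finding them in the step as drawn: `C/[CH:1]=[CH:7]/[CH:9]=[CH:5]/C.CC(=O)OC[CH:2]=[O:3]>>CC(=O)OC[C@@H:2]1[C@H:1](C)[CH:7]=[CH:9][C@H:5](C)[O:3]1`. The step drawn here, read from left to right, is a hetero-Diels-Alder reaction of a diene with a heterodienophile. The ring runs through C1, C7, C9 and C5 of the one molecule and through O3 and C2 of the other. C1 and C5 each carry a methyl group, and C2 carries the acetoxymethyl group. C1-C2 and C5-O3 are the new bonds. C2-O3 drops to a single bond, C7-C9 rises to a double bond, and C1-C7 and C9-C5 drop to single bonds. The saddle point in the calculation is endo, with acetoxymethyl as the reference group.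

How high is the barrier to closing this ring, and what exactly does that number count? Which energy is meant, from which zero, and at which level? Fix the convention before any value appears: what follows is electronic energy at ωB97M-V/def2-TZVP on geometries from B3LYP-D3(BJ)/def2-SVP in the gas phase, with each barrier counted from the separated molecules, wherever nothing else is named. For the saddle point of this step, the calculation brings a barrier of 21.8 kcal/mol at ωB97M-V/def2-TZVP//B3LYP-D3(BJ)/def2-SVP in the gas phase, in electronic energy, above the separated molecules.

Can the count begin somewhere else on the path? What becomes of the number in that case? The same saddle point then has a barrier of 23.9 kcal/mol at ωB97M-V/def2-TZVP//B3LYP-D3(BJ)/def2-SVP in the gas phase, in electronic energy, above the complex of the two partners.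

How far apart do the two zeros lie on the level of the geometries? Counted from the complex of the two partners the barrier in electronic energy at B3LYP-D3(BJ)/def2-SVP in the gas phase is 4.2 kcal/mol higher than counted from the separated molecules. Keep basis-set superposition in mind: with a double-zeta basis, partners that sit close use each other's basis functions, so the complex and the saddle point both come out a few kcal/mol too low relative to the separated molecules.

A separate question remains, and it concerns the method and leaves the structures alone. What does each level make of one and the same saddle point? For this step, level after level on the same structures (the saddle point and the minima on both sides, from B3LYP-D3(BJ)/def2-SVP), the barrier in electronic energy above the separated molecules in the gas phase reads 17.1 kcal/mol at B3LYP-D3(BJ)/def2-SVP, 22.1 kcal/mol at M06-2X/def2-TZVP, 20.2 kcal/mol at ωB97X-D/def2-SVP, 23.2 kcal/mol at ωB97X-D/def2-TZVP and 21.8 kcal/mol at ωB97M-V/def2-TZVP.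

What does each departure from the level of the geometries amount to, taken singly? With B3LYP-D3(BJ)/def2-SVP as the reference, M06-2X/def2-TZVP//B3LYP-D3(BJ)/def2-SVP gives a barrier, counted from the separated molecules, that is 5.0 kcal/mol higher, in electronic energy in the gas phase. Likewise, with B3LYP-D3(BJ)/def2-SVP as the reference, ωB97X-D/def2-SVP//B3LYP-D3(BJ)/def2-SVP gives a barrier, counted from the separated molecules, that is 3.1 kcal/mol higher, in electronic energy in the gas phase. In the same way, with B3LYP-D3(BJ)/def2-SVP as the reference, ωB97X-D/def2-TZVP//B3LYP-D3(BJ)/def2-SVP gives a barrier, counted from the separated molecules, that is 6.1 kcal/mol higher, in electronic energy in the gas phase.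

Where does the step lead? It ends in `CC(=O)OC[C@H:2]1[O:3][C@@H:5](C)[CH:9]=[CH:7][C@H:1]1C`, whose six-membered ring holds one oxygen atom and one remaining double bond, between C7 and C9.

The calculation finds a reaction energy of -19.7 kcal/mol at B3LYP-D3(BJ)/def2-SVP in the gas phase, in electronic energy, between the minima at the two ends of the path.

The step shows a reaction energy of -22.7 kcal/mol at ωB97M-V/def2-TZVP//B3LYP-D3(BJ)/def2-SVP in the gas phase, in electronic energy, between the minima at the two ends of the path.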